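`C[Si](C)(C)[N:6]=[N+:3]=[N-:7].Br[C:9]#[CH:1]`

At the saddle point the reacting atoms N6, N3, N7, C1 and C9 form a ring of five atoms. Three of them come from the azide `C[Si](C)(C)[N:6]=[N+:3]=[N-:7]`, where N6 carries the trimethylsilyl group, N3 is the central nitrogen with the formal positive charge, and N7 is the terminal nitrogen with the formal negative charge. The other two come from the alkyne `Br[C:9]#[CH:1]`, where C9 carries the bromine and C1 carries the hydrogen.

Which bonds must change? The whole step is `C[Si](C)(C)[N:6]=[N+:3]=[N-:7].Br[C:9]#[CH:1]>>C[Si](C)(C)[n:6]1[n:3][n:7][cH:1][c:9]1Br`. Two bonds are new: N6-C9 forms, and N7-C1 forms. In the product `C[Si](C)(C)[n:6]1[n:3][n:7][cH:1][c:9]1Br` the silyl group on N6 and the bromine on C9 are therefore on neighbouring ring atoms, and the carbon that bears hydrogen is bonded to N7.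

Where do the geometries come from? The saddle point and the minima on both sides were optimised at B3LYP-D3(BJ)/def2-SVP in the gas phase. Each of the other four levels is a single point on those structures.

What convention do the energies follow? Here energies are given in electronic energy at B3LYP-D3(BJ)/def2-SVP in the gas phase, unless something else is named, and a barrier is counted from the separated molecules.

What does a change of level do to the barrier of this step? The levels are taken by name, starting with the one that shares its functional name with the level of the geometries. In the calculation, going from B3LYP-D3(BJ)/def2-SVP to B3LYP/6-31G(d)//B3LYP-D3(BJ)/def2-SVP, in electronic energy in the gas phase, raises the barrier, counted from the separated molecules, by 6.4 kcal/mol (this shift includes the effect of dropping the dispersion correction).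

What about the second level with that same basis set? For this saddle point, going from B3LYP-D3(BJ)/def2-SVP to M06-2X/6-31G(d)//B3LYP-D3(BJ)/def2-SVP, in electronic energy in the gas phase, raises the barrier, counted from the separated molecules, by 4.2 kcal/mol.

And the level with the triple-zeta basis set? Here going from B3LYP-D3(BJ)/def2-SVP to PBE0-D3(BJ)/def2-TZVP//B3LYP-D3(BJ)/def2-SVP, in electronic energy in the gas phase, raises the barrier, counted from the separated molecules, by 3.5 kcal/mol.

One level remains, and it shares its basis set with the level of the geometries. As computed, going from B3LYP-D3(BJ)/def2-SVP to ωB97X-D/def2-SVP//B3LYP-D3(BJ)/def2-SVP, in electronic energy in the gas phase, raises the barrier, counted from the separated molecules, by 4.6 kcal/mol.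

How high, then, is the barrier itself at each level? At the level of the geometries the climb to the five-membered saddle point comes out as a barrier of 15.6 kcal/mol in electronic energy above the separated molecules at B3LYP-D3(BJ)/def2-SVP in the gas phase. The first single point yields a barrier of 22.1 kcal/mol in electronic energy above the separated molecules at B3LYP/6-31G(d)//B3LYP-D3(BJ)/def2-SVP in the gas phase. Next in the order stands a barrier of 19.8 kcal/mol in electronic energy above the separated molecules at M06-2X/6-31G(d)//B3LYP-D3(BJ)/def2-SVP in the gas phase. The fourth entry is a barrier of 19.2 kcal/mol in electronic energy above the separated molecules at PBE0-D3(BJ)/def2-TZVP//B3LYP-D3(BJ)/def2-SVP in the gas phase. The series closes with a barrier of 20.2 kcal/mol in electronic energy above the separated molecules at ωB97X-D/def2-SVP//B3LYP-D3(BJ)/def2-SVP in the gas phase.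

What does each level give for the reaction energy, counted between azide plus alkyne and the ring product? The optimisation level has a -71.0 kcal/mol reaction energy in electronic energy between the separate, relaxed molecules of the two sides at B3LYP-D3(BJ)/def2-SVP in the gas phase. Then comes a -65.8 kcal/mol reaction energy in electronic energy between the separate, relaxed molecules of the two sides at B3LYP/6-31G(d)//B3LYP-D3(BJ)/def2-SVP in the gas phase. The third value is a -76.4 kcal/mol reaction energy in electronic energy between the separate, relaxed molecules of the two sides at M06-2X/6-31G(d)//B3LYP-D3(BJ)/def2-SVP in the gas phase. After it stands a -73.2 kcal/mol reaction energy in electronic energy between the separate, relaxed molecules of the two sides at PBE0-D3(BJ)/def2-TZVP//B3LYP-D3(BJ)/def2-SVP in the gas phase. The remaining single point has a -76.2 kcal/mol reaction energy in electronic energy between the separate, relaxed molecules of the two sides at ωB97X-D/def2-SVP//B3LYP-D3(BJ)/def2-SVP in the gas phase.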